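In `C/[N+:3]([O-:1])=[CH:4]/c1ccccc1Cl`, a methyl group sits on N3, which carries the positive charge, and O1 beside it carries the negative charge. C4, double-bonded to N3, bears one hydrogen and a benzene ring with a chlorine on the carbon next to the point of attachment. In `FC[C:8]#[CH:6]`, C6 is the terminal carbon of the triple bond and keeps its hydrogen, while C8 bears a fluoromethyl group.

Which bonds change when these two molecules meet? The step as drawn is `C/[N+:3]([O-:1])=[CH:4]/c1ccccc1Cl.FC[C:8]#[CH:6]>>C[N:3]1[O:1][CH:6]=[C:8](CF)[C@@H:4]1c1ccccc1Cl`. The step drawn here, read from left to right, is a 1,3-dipolar cycloaddition of a nitrone to an alkyne. C4-C8 forms and O1-C6 forms. The product holds a ring of five atoms: N3, O1, C6, C8 and C4. C4-N3 drops to a single bond, and C8-C6 stands as a double bond in the product. The chlorinated benzene ring remains on C4, and the fluoromethyl group remains on C8.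

Where does the geometry of this step come from, and what shape has the saddle point? The saddle point and the minima on both sides were optimised at B3LYP-D3(BJ)/def2-SVP. At the saddle point the reacting atoms form a ring of five atoms.

How high does that saddle point stand at the geometry's own level? Unless something else is named, barriers are counted from the separated molecules and given in electronic energy, in the gas phase, at B3LYP-D3(BJ)/def2-SVP. The calculation places the saddle point at a barrier of 8.2 kcal/mol at B3LYP-D3(BJ)/def2-SVP in the gas phase, in electronic energy, above the separated molecules. The two sides of the step are separated by a -48.1 kcal/mol reaction energy at B3LYP-D3(BJ)/def2-SVP in the gas phase, in electronic energy, between the separate, relaxed molecules of the two sides.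

What does another functional give for these structures? Taken as a single point on the geometries just named, the saddle point now carries a barrier of 10.0 kcal/mol at M06-2X/6-31G(d)//B3LYP-D3(BJ)/def2-SVP in the gas phase, in electronic energy, above the separated molecules. Between the two sides stands a -53.1 kcal/mol reaction energy at M06-2X/6-31G(d)//B3LYP-D3(BJ)/def2-SVP in the gas phase, in electronic energy, between the separate, relaxed molecules of the two sides. Set against B3LYP-D3(BJ)/def2-SVP, M06-2X/6-31G(d)//B3LYP-D3(BJ)/def2-SVP raises the barrier, counted from the separated molecules, by 1.8 kcal/mol; both barriers are in electronic energy in the gas phase.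

And what of a different basis set with that functional? Again as a single point on those geometries, the saddle point carries a barrier of 14.5 kcal/mol at M06-2X/def2-TZVP//B3LYP-D3(BJ)/def2-SVP in the gas phase, in electronic energy, above the separated molecules. The two sides are separated by a -45.6 kcal/mol reaction energy at M06-2X/def2-TZVP//B3LYP-D3(BJ)/def2-SVP in the gas phase, in electronic energy, between the separate, relaxed molecules of the two sides. Set against B3LYP-D3(BJ)/def2-SVP, M06-2X/def2-TZVP//B3LYP-D3(BJ)/def2-SVP raises the barrier, counted from the separated molecules, by 6.3 kcal/mol; both barriers are in electronic energy in the gas phase.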